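How high is the barrier of the step `C=C(C)[CH:4]([OH:5])[O:7][CH:2](C)C>>C=C(C)[CH:4]=[O:7].C[CH:2](C)[OH:5]`, and what does its transition state look like?

The forecaster could see the structures, the bonds that change, the level and the medium; it could see no number of the calculation. The drawing shows C4 carrying the hydroxyl oxygen O5, the oxygen O7 and an alkenyl group, while O7 links C4 to C2, which carries two methyl groups. C2-O5 forms, C2-O7 breaks and O5-C4 breaks, while C4-O7 rises to a double bond. No hydrogen moves. The products are an unsaturated aldehyde and an alcohol with O5 on C2. The reacting atoms C4, O5, C2 and O7 form a ring of four atoms at the transition state.

The forecaster reasoned that the step amounted to a front-side displacement of one oxygen by another at C2. It judged such a displacement at a saturated carbon to be very costly. It expected the two methyl groups to help somewhat by supporting carbocation character as both carbon-oxygen bonds lengthened. It also expected the emerging carbonyl to gain from conjugation with the alkenyl group. The forecaster concluded that this help should still leave the shift costly. The forecaster thought the transition state should be central, since the bonds made and broken were of one type. It expected the forming C2-O5 to be slightly longer than the breaking C2-O7.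

Energies come first. What follows is electronic energy at ωB97M-V/def2-TZVP on geometries from B3LYP-D3(BJ)/def2-SVP in the gas phase wherever nothing else is named, with each barrier counted from the minimum at the reactant end of the path. For the overall change the calculation gives a reaction energy in electronic energy between the minima at the two ends of the path at ωB97M-V/def2-TZVP//B3LYP-D3(BJ)/def2-SVP in the gas phase that comes to 5.2 kcal/mol. Now the climb itself: with the saddle point and the minima on both sides kept as optimised at B3LYP-D3(BJ)/def2-SVP, the barrier in electronic energy above the minimum at the reactant end of the path in the gas phase comes to 71.6 kcal/mol at B3LYP-D3(BJ)/def2-SVP, 79.9 kcal/mol at M06-2X/def2-TZVP and 75.2 kcal/mol at ωB97M-V/def2-TZVP. The blind forecast of 52.0 kcal/mol for the barrier in electronic energy above the minimum at the reactant end of the path at ωB97M-V/def2-TZVP//B3LYP-D3(BJ)/def2-SVP in the gas phase was 23.2 kcal/mol too low.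

Next comes the geometry of the ring. The path starts with C2-O7 measuring 1.43 Å at the reactant end of the path and O5-C4 measuring 1.41 Å. It finishes with C2-O5 measuring 1.43 Å at the product end of the path. The optimised saddle point has C2-O5 measuring 2.14 Å at the transition state. The forecast of 2.05 Å for C2-O5 was 0.09 Å too short, which counts as a hit. The bond to the departing oxygen stands at C2-O7 measuring 2.32 Å. The forecast of 2.00 Å for C2-O7 was 0.32 Å too short. The guess that the forming C2-O5 would be slightly longer than the breaking C2-O7 did not hold: it is the shorter of the two. The third bond under change, the one from O5 to C4, comes out as O5-C4 measuring 1.53 Å.

The last part of the question is how far each bond has come. Bond orders are Wiberg bond orders in the IAO basis and charges are IAO charges, at B3LYP-D3(BJ)/def2-SVP. The transition state carries C2-O5 with a bond order of 0.35 at the transition state, C2-O7 with a bond order of 0.27 and O5-C4 with a bond order of 0.73. The remaining bond of the ring shows C4-O7 with a bond order of 1.25. The reactant has a charge of -0.42 e on O7 at the reactant end of the path, and the transition state has a charge of -0.63 e on O7 at the transition state. Turning to the sequence, along the path C2-O7 changes before C2-O5, and along the path O5-C4 lags behind C2-O7. Along the path the bonds change in one stage, with a synchronicity of 0.69 at the transition state. C2-O7 has covered 71% of the way to its product bond order at the transition state. C2-O5 has covered 36% of the way to its product bond order. O5-C4 has covered 24% of the way to its product bond order. On average the three forming and breaking bonds stand at 44% of their change in bond order. The blind forecast that the transition state would be central holds: this is a central transition state.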